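`C[CH:4](C)[CH:2]=[C:7]=O`

How does this open-chain ketene become a ketone with a three-membered ring?

The ring of atoms in which the bonds change has four members at the saddle point, C2, C7, C4 and H4, and it belongs to this reaction: `C[CH:4](C)[CH:2]=[C:7]=O>>C[C:4]1(C)[C:7](=O)[CH2:2]1`. What changes in this step is this: a carbon-carbon bond forms, a carbon-hydrogen bond forms, a carbon-hydrogen bond breaks and a carbon-carbon double bond becomes a single bond; the class of this step holds steps that start from one molecule, taken from a public data set and computed anew, that share one pattern of such changes with it. For the class it counts which bonds change and which of them share an atom, nothing else in the molecule; no member has more than 9 non-hydrogen atoms.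

The reactant is a ketene that carries an isopropyl group. C7 is the central carbon of the ketene unit: it bears the oxygen by a double bond and has C2 as its one carbon neighbour, by a second double bond. C2 is the terminal ketene carbon; it bears one hydrogen and is joined to C4. C4 is the tertiary carbon of the isopropyl group, with two methyl groups and the hydrogen H4. The C4-H4 bond breaks and the C2-H4 bond forms. The new C4-C7 bond joins the tertiary carbon to the central ketene carbon, and C2-C7 drops to a single bond. The product is a cyclopropanone, with a three-membered carbon ring of C2, C4 and C7: C7 is now the carbonyl carbon of the ring, C4 bears the two methyl groups and no hydrogen, and C2 is a methylene carbon that holds the former H4 beside its own hydrogen.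

One level throughout, B3LYP-D3(BJ)/def2-SVP, gas phase, geometries and harmonic frequencies included; in this class one molecule passes through the saddle point; each barrier is taken from the minimum at the reactant end of the path. To the electronic barrier is added the change in zero-point energy, the energy that a molecule's vibrations keep even at absolute zero. The electronic barrier of this step, 71.5 kcal/mol, becomes 68.5 kcal/mol with zero-point energy: the correction amounts to -3.0 kcal/mol. In the 53 steps counted for this class the median correction is -3.5 kcal/mol, four in five from -4.1 kcal/mol to -2.7 kcal/mol; this step's correction lies inside that range. With 3.5 kcal/mol taken off, the electronic barrier met the barrier with zero-point energy within 0.8 kcal/mol in at least four of five counted steps; the same serves for a further step of the class. Here: 68.0 kcal/mol with the median correction, 68.5 kcal/mol by the calculation: 0.5 kcal/mol apart, inside the margin.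

How often such an estimate holds was counted on some computed cases of the class; for further cases it may hold less often.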